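`O=[N+]([O-])c1cccc([C:5]2=[C:3](C(F)(F)F)[CH2:6][S:4](=O)(=O)[CH2:8]2)c1`

What must happen to C6-S4 and C8-S4 in `O=[N+]([O-])c1cccc([C:5]2=[C:3](C(F)(F)F)[CH2:6][S:4](=O)(=O)[CH2:8]2)c1>>O=[N+]([O-])c1cccc([C:5]([C:3](C(F)(F)F)=[CH2:6])=[CH2:8])c1.O=[S:4]=O`? Both bonds break, and S4 leaves with its two oxygens. The carbon skeleton has to answer for that loss: C6-C3 rises to a double bond, C5-C8 rises to a double bond, and C3-C5 drops to a single bond. The reactant holds a five-membered ring, and the product side has lost it. The trifluoromethyl group stays on C3, and the nitro-bearing aryl ring stays on C5. As drawn, from left to right, this step is a cheletropic loss of sulfur dioxide from a 3-sulfolene to a diene.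

The drawing tells what changes and leaves open what the change costs. How high is the saddle point between these two ends? From which structure is that height counted? Does the figure stay put when the method changes, or when a medium surrounds the molecule?

A height needs its terms, and these come now: the level is ωB97M-V/def2-TZVP//B3LYP-D3(BJ)/def2-SVP in the gas phase and the energies are given in electronic energy, unless something else is named; a barrier is counted from the reactant at its lowest located minimum. To reach the saddle point, the molecule has to cross a barrier in electronic energy above the reactant at its lowest located minimum at ωB97M-V/def2-TZVP//B3LYP-D3(BJ)/def2-SVP in the gas phase that comes to 33.8 kcal/mol.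

From where else can the count begin? Tracing the path back from the saddle point leads to a minimum of its own. Counted from there, the same saddle point has a barrier in electronic energy above the minimum at the reactant end of the path at ωB97M-V/def2-TZVP//B3LYP-D3(BJ)/def2-SVP in the gas phase that comes to 33.3 kcal/mol.

The next thing to test is the method: how much of the figure belongs to it? Keeping the structures of the saddle point and of the minima on both sides as B3LYP-D3(BJ)/def2-SVP gave them, the barrier in electronic energy above the reactant at its lowest located minimum in the gas phase is 19.7 kcal/mol at B3LYP-D3(BJ)/def2-SVP, 27.7 kcal/mol at M06-2X/6-311+G(d,p), 31.9 kcal/mol at M06-2X/def2-TZVP and 33.8 kcal/mol at ωB97M-V/def2-TZVP. How large is the step away from the method that produced the geometries? In electronic energy in the gas phase, the change from B3LYP-D3(BJ)/def2-SVP to M06-2X/6-311+G(d,p)//B3LYP-D3(BJ)/def2-SVP raises the barrier, counted from the reactant at its lowest located minimum, by 8.0 kcal/mol. Beside that, in electronic energy in the gas phase, the change from B3LYP-D3(BJ)/def2-SVP to M06-2X/def2-TZVP//B3LYP-D3(BJ)/def2-SVP raises the barrier, counted from the reactant at its lowest located minimum, by 12.2 kcal/mol.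

One condition remains, the surroundings. What does a continuum around the molecule do to the count? Going from the gas phase to a conductor-like polarizable continuum model of acetonitrile at B3LYP-D3(BJ)/def2-SVP, in electronic energy, raises the barrier, counted from the reactant at its lowest located minimum, by 1.9 kcal/mol, and going from the gas phase to the SMD (solvation model based on density) continuum model of acetonitrile at B3LYP-D3(BJ)/def2-SVP, in electronic energy, raises the barrier, counted from the reactant at its lowest located minimum, by 2.5 kcal/mol. For the second medium, going from the gas phase to a conductor-like polarizable continuum model of toluene at B3LYP-D3(BJ)/def2-SVP, in electronic energy, raises the barrier, counted from the reactant at its lowest located minimum, by 1.1 kcal/mol, and going from the gas phase to the SMD (solvation model based on density) continuum model of toluene at B3LYP-D3(BJ)/def2-SVP, in electronic energy, raises the barrier, counted from the reactant at its lowest located minimum, by 1.6 kcal/mol.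

Where does the step lead? The path ends with a reaction energy in electronic energy between the minima at the two ends of the path at ωB97M-V/def2-TZVP//B3LYP-D3(BJ)/def2-SVP in the gas phase that comes to 10.9 kcal/mol. The calculation also reports a reaction energy in electronic energy between the minima at the two ends of the path at B3LYP-D3(BJ)/def2-SVP in the gas phase that comes to -0.6 kcal/mol.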